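`C[n:1]1nn[cH:5][cH:7]1`

The bonds change in a ring of three atoms at the saddle point: C5, C7 and the hydrogen H5 that passes between the two carbons. The step starts from `Cn1ccnn1`, written with labels as `C[n:1]1nn[cH:5][cH:7]1`, and ends at `CN1CC#[N+][N-]1`.

What do the drawn structures ask of these atoms? In the reactant H5 sits on C5, and C7 carries a hydrogen of its own. In the product the former H5 stands on C7, which now holds two hydrogens, and C5 holds none. So C5-H5 breaks and C7-H5 forms. The product is drawn with a formal positive charge on the nitrogen joined to C5 and a formal negative charge on the nitrogen next to N1, while the reactant is drawn with no formal charges at all.

Where do the structures come from? The saddle point and the minima on both sides of it were optimised at B3LYP-D3(BJ)/def2-SVP in the gas phase; the two further levels were then applied to those same structures.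

By what convention is the climb counted? Throughout, energies are given in electronic energy at B3LYP-D3(BJ)/def2-SVP in the gas phase, unless something else is named, and a barrier is counted from the minimum at the reactant end of the path.

How does the barrier move when the level is changed? The shifts come ahead of the barriers themselves, one level at a time. According to the calculation, going from B3LYP-D3(BJ)/def2-SVP to M06-2X/def2-TZVP//B3LYP-D3(BJ)/def2-SVP, in electronic energy in the gas phase, lowers the barrier, counted from the minimum at the reactant end of the path, by 1.7 kcal/mol.

And what of the other level? Here the calculation finds that going from B3LYP-D3(BJ)/def2-SVP to ωB97M-V/def2-TZVP//B3LYP-D3(BJ)/def2-SVP, in electronic energy in the gas phase, lowers the barrier, counted from the minimum at the reactant end of the path, by 3.8 kcal/mol.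

How high, then, is the climb that carries H5 across at each of the three levels? The calculation finds that, keeping the structures of the saddle point and of the minima on both sides as B3LYP-D3(BJ)/def2-SVP gave them, the barrier in electronic energy above the minimum at the reactant end of the path in the gas phase is 88.3 kcal/mol at B3LYP-D3(BJ)/def2-SVP, 86.6 kcal/mol at M06-2X/def2-TZVP and 84.5 kcal/mol at ωB97M-V/def2-TZVP.

What does the product end of the path cost against the reactant end? At the geometry's own level the calculation gives a reaction energy in electronic energy between the minima at the two ends of the path at B3LYP-D3(BJ)/def2-SVP in the gas phase that comes to 81.1 kcal/mol. The next level gives a reaction energy in electronic energy between the minima at the two ends of the path at M06-2X/def2-TZVP//B3LYP-D3(BJ)/def2-SVP in the gas phase that comes to 80.7 kcal/mol. The remaining level gives a reaction energy in electronic energy between the minima at the two ends of the path at ωB97M-V/def2-TZVP//B3LYP-D3(BJ)/def2-SVP in the gas phase that comes to 77.9 kcal/mol.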